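The reacting atoms sit on and next to a carbon ring, which carries a hydroxyl group, a methyl group and an imine side chain: `[H]/[N:2]=[CH:8]/C1[CH:6]([OH:7])[CH:1]1C>>C[CH:1]1C([CH:6]=[O:7])[CH:8]1[NH2:2]`. A carbon-carbon bond forms, a hydrogen-nitrogen bond forms, a carbon-carbon bond breaks, a hydrogen-oxygen bond breaks, a carbon-oxygen single bond becomes a double bond and a carbon-nitrogen double bond becomes a single bond: this pattern the step shares with the other members of its class, steps that start from one molecule, all from a public data set, all recomputed at one level. The sorting looks at the changing bonds and at which of them share an atom, at nothing beyond in the molecule; the members hold up to 10 non-hydrogen atoms.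

In the reactant the ring consists of C1, C6 and a third carbon that carries no label. C6 bears the hydroxyl group, with O7 bonded to H7, and one hydrogen. C1 bears the methyl group and one hydrogen. The unlabelled ring carbon bears the imine side chain: C8, with one hydrogen, is double-bonded to N2, and N2 bears one hydrogen. Two bonds form: C8-C1 joins the side-chain carbon to the methyl-bearing ring carbon, and N2-H7 puts the hydroxyl hydrogen on nitrogen. Two bonds break: C1-C6 breaks, which opens the ring, and O7-H7 breaks at the hydroxyl group. C6-O7 rises to a double bond and C8-N2 drops to a single bond. At the saddle point the reacting atoms C1, C6, O7, H7, N2 and C8 form a ring of six atoms. The product has a new three-membered carbon ring made of C1, C8 and the unlabelled carbon; C8 bears an amino group, and C6 is a formyl carbon attached to the unlabelled carbon.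

In this class one molecule passes through the saddle point; its barriers here are measured from the minimum at the reactant end of the path, at B3LYP-D3(BJ)/def2-SVP, on that level's own geometries and harmonic frequencies, the gas ideal at 1 atm, 298.15 K. A free energy of activation holds more than the electronic barrier: the changes in zero-point energy and thermal enthalpy, and the entropy change times minus the temperature. For this step the calculation gives 39.5 kcal/mol in electronic energy and 36.4 kcal/mol in free energy: its correction is -3.1 kcal/mol. Over 30 counted steps of the class: a median correction of -2.8 kcal/mol, -4.2 kcal/mol to -1.8 kcal/mol for four in five; this step's correction lies inside that range. An estimate for a further step of the class: its electronic barrier with 2.8 kcal/mol taken off, give or take 1.4 kcal/mol; at least four counted steps in five bear that out. For this step the median correction gives 36.7 kcal/mol, the computed barrier 36.4 kcal/mol: a gap of 0.3 kcal/mol, inside the margin.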